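A: Every bond in these three molecules survives the step, each ring keeps its atoms, and each group stays on the carbon or nitrogen that carried it at the start.

B: Then the drawing of the start serves for the end as well, and all that changes is the angle around one bond. The geometries and energies were computed with OrbMol v2, a neural network potential. Begin with the first structure.

A: Here is `C(=N\N/C(=N/[H])N)/c1[n:7]([c:5](-[c:6]2[c:1](C(F)(F)F)ccc[cH:2]2)[cH:8]c1)[CH3:4]`, compound P. A benzene ring meets a pyrrole ring at C5-C6, and a hydrazone chain hangs from the pyrrole carbon on the far side of N7. Next to the axis of compound P, C1 bears a trifluoromethyl group, C2 bears a hydrogen, N7 bears a methyl group and C8 bears a hydrogen.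

B: Next is `o1c(nc(-c2ccc(c(F)c2)CN(CCC(=O)O)C)n1)-c1c[cH:10][c:14]([c:15](c1)C(F)(F)F)-[c:12]1[c:13](ccc[cH:9]1)[CH3:11]`, compound Q. Two benzene rings meet at C12-C14, and the ring holding C14 carries an oxadiazole ring, which leads on to a fluorobenzene ring and a tail ending in a carboxylic acid. Around C12-C14 of compound Q, C15 bears a trifluoromethyl group, C10 bears a hydrogen, C13 bears a methyl group and C9 bears a hydrogen.

A: Last comes `Fc1ccc(C(=O)Nc2n[cH:18][c:17]([n:23]2[CH3:19])-[c:24]2[c:20](ccc[cH:22]2)[N+:21]([O-])=O)cc1`, compound R. C17-C24 joins an imidazole ring to a benzene ring, and the imidazole carbon between the ring nitrogens holds an amide with a fluorobenzoyl group. Around C17-C24 of compound R, N23 bears a methyl group, C18 bears a hydrogen, C20 bears a nitro group and C22 bears a hydrogen.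

B: In each the step is a biaryl-type turn through the plane. Take them in the order drawn, and tell me which hydrogens to watch.

A: In the flat form of compound P N7 lines up with C2, and C8 with C1. The twist of one ring against the other of compound P is about 80° in the first minimum, 5° at the saddle point and about 90° in the second minimum. In this drawing H4 belongs to the methyl group on N7, and H2 sits on C2. Where N7 of compound P passes C2, H4···H2 closes to 1.93 Å at the saddle.

B: Going through the plane brings C13 of compound Q past C10 and C9 past C15. The twist of one ring against the other of compound Q is about 80° in the first minimum, 2° in the transition state and about 85° in the second minimum. Here H11 belongs to the methyl group on C13, and H10 sits on C10. On the edge where C13 of compound Q faces C10, the closest contact at the saddle point is H11···H10 at 1.86 Å.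

A: At the saddle point N23 of compound R faces C22 and C18 faces C20. In the first minimum the angle between the two ring planes of compound R is about 90°, at the saddle point 6°, in the second minimum about 80°. This time H19 belongs to the methyl group on N23, and H22 sits on C22. On the edge where N23 of compound R faces C22, the closest contact at the transition state is H19···H22 at 1.98 Å. The nitro group hangs from its ring by C20-N21, with both oxygens on N21. The group joined through C20-N21 of compound R turns as well.

B: How do the barriers rank across the three?

A: The scale is gas-phase electronic energy, from the starting form. The step takes a climb of 13.9 kcal/mol to the saddle point for compound P.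

B: Then comes a climb of 21.8 kcal/mol to the saddle point for compound Q, and the third line reads a barrier of 8.6 kcal/mol for compound R.

A: One starting conformer of each molecule was followed. Now set the three side by side.

B: The barriers rise in the order compound R, compound P, compound Q. Let us also compare each end with its start.

A: The end minus the start of compound P comes to 0.2 kcal/mol, and the two count as level. The end minus the start of compound Q comes to 0.0 kcal/mol, and the two count as level. Counted from the start, the final form of compound R is 1.2 kcal/mol higher.

B: The hydrazone chain, the oxadiazole arm and the fluorobenzoyl amide all stay attached throughout.

A: These molecules differ in more than the groups beside the axis. Keep that in mind when reading the three values together.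

B: The potential stands in for ωB97M-V with def2-TZVPD. One last remark belongs with these values.

A: Each molecule has a single computed transition state here, and more may exist.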